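A: In `C[C@@H:6]1[C:2](c2cccc([N+](=O)[O-])c2)=[CH:3][CH2:1][S:7]1(=O)=O>>C/[CH:6]=[C:2](\c1cccc([N+](=O)[O-])c1)[CH:3]=[CH2:1].O=[S:7]=O` the bonds that have to break are C6-S7 and C1-S7. No bond has to be made between atoms that start unbonded. C6-C2 rises to a double bond, C3-C1 rises to a double bond, and C2-C3 drops to a single bond.

B: Walk me through the ring as drawn. Which atoms carry what?

A: It is a five-membered ring: S7, C6, C2, C3, C1 and back to S7. S7 carries two oxygens, each drawn doubly bonded, and is bonded to C6 and C1. C6 bears a methyl group and one hydrogen and is a stereocentre. C2 bears a phenyl ring with a nitro group meta to the point of attachment. C3 bears one hydrogen and is joined to C2 by the one carbon-carbon double bond of the five-membered ring. C1 is a methylene group.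

B: So the sulfur leaves with both of its oxygens?

A: Yes. With C6-S7 and C1-S7 broken, S7 has no carbon partner left, and it stands as sulfur dioxide, `O=S=O`.

B: And the carbon skeleton that remains?

A: An open chain of four carbons, C6, C2, C3 and C1, with double bonds at C6-C2 and C3-C1 and a single bond at C2-C3: the diene `[CH2:1]=[CH:3]/[C:2](=[CH:6]/C)c1cccc([N+](=O)[O-])c1`. The aryl ring stays on C2, and C1 is the terminal methylene.

B: What becomes of the stereocentre?

A: C6 keeps its methyl group but is now an alkene carbon, so the stereocentre is gone. The C6-C2 double bond is drawn with the methyl group on the same side as the aryl ring.

B: Does any atom of the aryl ring or the nitro group take part in the bonds that change?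

A: None does. Both groups are drawn alike on the two sides of the arrow.

B: How high is the barrier on this path?

A: Energies are electronic, at B3LYP-D3(BJ)/def2-SVP; the barrier is counted from the minimum at the reactant end of the path; each number in a solvent rests on single points at the gas-phase geometries and is set against the gas phase; 0.5 kcal/mol or less counts as about the same. The calculation gives this step a barrier of 19.3 kcal/mol in the gas phase.

B: The conductor-like model raises the barrier by 2.1 kcal/mol in acetonitrile and raises it by 1.2 kcal/mol in toluene.

A: SMD raises the barrier by 2.2 kcal/mol in acetonitrile and raises it by 1.1 kcal/mol in toluene.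

B: The conductor-like model and SMD lie within 0.5 kcal/mol of each other in the barrier, for each solvent.

A: The charges are IAO charges. The labelled atoms are the ring carbons C6, C2, C3 and C1 and the sulfur S7 as drawn, and at them C6-S7 and C1-S7 break, C6-C2 rises to a double bond, C3-C1 rises to a double bond and C2-C3 drops to a single bond.

B: Signs aside, the labelled atoms bear 0.61 e less charge at the transition state than at the reactant end of the path. Take 100 steps computed alike whose labelled atoms bear over 0.10 e less charge, signs aside, at the transition state: acetonitrile in the conductor-like model lowers the barrier in 31 of them, leaves it about the same in 36 and raises it in 33; this step is among the 33 with the higher barrier; in SMD acetonitrile raises this step's barrier. This step's gas-phase barrier is better taken from ωB97M-V/def2-TZVP, which on the same geometries gives 32.3 kcal/mol.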